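Let us start with what the forecaster has on the board: the structures, the bonds that change, and the question. The numbers of the calculation stay hidden from it, every one of them.

We write the step out in full: `COC(=O)C[N+:6](=[CH2:1])[O-:4].C/[CH:8]=[CH:2]\CC#N>>COC(=O)C[N:6]1[CH2:1][C@H:2](CC#N)[C@H:8](C)[O:4]1`.

The step drawn here, read from left to right, is a 1,3-dipolar cycloaddition of a nitrone to an alkene.

Partner A is `[CH2:1]=[N+:6]([O-:4])CC(=O)OC`, which bears C1, O4 and N6, and partner B is `C/[CH:8]=[CH:2]\CC#N`, which bears C2 and C8.

We read the drawing slowly. N6 carries the formal positive charge and O4 the formal negative charge. C1 is a bare methylene end, double-bonded to N6, and the ester arm hangs on N6 through a further methylene. On the alkene, C8 bears a methyl group and C2 bears a cyanomethyl group, drawn cis to each other. C1 joins C2 and O4 joins C8, so a five-membered ring closes through N6. On the way, C1-N6 and C2-C8 each drop to a single bond.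

Now we follow the forecaster's thinking. The forecaster reasoned that neither alkene substituent would conjugate with the double bond. It thought the alkene would behave almost like a plain one with two alkyl groups. It expected the ester on the nitrogen arm to help only a bit. It reasoned that joining two molecules would cost entropy as well. The forecaster judged that these costs would set the free energy barrier.

For the distances, the forecaster reasoned that C1 would be the accessible end of the dipole, and mistook it for the nucleophilic end, which in a nitrone is the oxygen. On that mistaken premise, it expected the remote cyano group to make C2 the slightly better partner for C1. It expected O4-C8 to stay the longer of the two distances, because the methyl would stand on C8. The forecaster reasoned that the step would release a moderate amount of free energy. It expected a central transition state, midway between reactants and product.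

Now we turn to the calculation. The optimised saddle point has a single imaginary frequency of 384i cm-1. The path has a single stage.

Next comes the height of the climb, and we fix our terms: unless something else is named, barriers are counted from the separated molecules and given in free energy (low modes after Grimme, 1 M), in the gas phase, at M06-2X/def2-TZVP//B3LYP-D3(BJ)/def2-SVP. The calculation gives a barrier of 24.5 kcal/mol at M06-2X/def2-TZVP//B3LYP-D3(BJ)/def2-SVP in the gas phase, in free energy (low modes after Grimme, 1 M), above the separated molecules. The blind forecast of 27.5 kcal/mol for the barrier in free energy (low modes after Grimme, 1 M) above the separated molecules at M06-2X/def2-TZVP//B3LYP-D3(BJ)/def2-SVP in the gas phase came out 3.0 kcal/mol too high.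

For the step as a whole, we write down a -21.5 kcal/mol reaction energy at M06-2X/def2-TZVP//B3LYP-D3(BJ)/def2-SVP in the gas phase, in free energy (low modes after Grimme, 1 M), between the separate, relaxed molecules of the two sides.

Let us take the carbon-carbon bond that closes the ring. Here we have C1-C2 measuring 1.55 Å at the product end of the path, and the saddle point has C1-C2 measuring 2.21 Å at the transition state. The forecast of 2.20 Å for C1-C2 came out 0.01 Å too short, which counts as a hit.

On the other side of the ring, the computed structures have O4-C8 measuring 1.44 Å at the product end of the path, and then O4-C8 measuring 2.15 Å at the transition state. For the oxygen end, the forecast of 2.28 Å for O4-C8 came out 0.13 Å too long, which counts as a hit. Still, the guess that O4-C8 would stay the longer of the two distances does not hold: at the transition state it is the shorter.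

We put the frontier orbitals on the board too, with the HOMO of partner A at -6.3 eV at B3LYP-D3(BJ)/def2-SVP and the LUMO of partner A at -0.9 eV at B3LYP-D3(BJ)/def2-SVP. Beside them go the HOMO of partner B at -7.4 eV at B3LYP-D3(BJ)/def2-SVP and the LUMO of partner B at -0.2 eV at B3LYP-D3(BJ)/def2-SVP. The gap from the HOMO of partner B to the LUMO of partner A at B3LYP-D3(BJ)/def2-SVP, 6.5 eV, is larger than the gap from the HOMO of partner A to the LUMO of partner B at B3LYP-D3(BJ)/def2-SVP, 6.1 eV.

A convention comes next: the charges are IAO charges and the bond orders are of Wiberg's kind, in the IAO basis, at B3LYP-D3(BJ)/def2-SVP. On partner A, C1 shows a charge of -0.25 e on C1 at the reactant end of the path, and then a charge of -0.19 e on C1 at the transition state. O4 shows a charge of -0.50 e on O4 at the reactant end of the path, and then a charge of -0.44 e on O4 at the transition state. On partner B, C2 shows a charge of -0.16 e on C2 at the reactant end of the path, and then a charge of -0.18 e on C2 at the transition state. C8 shows a charge of -0.11 e on C8 at the reactant end of the path, and then a charge of -0.05 e on C8 at the transition state.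

How far have the bonds come at the saddle point? The new ones stand at a C1-C2 bond order of 0.37 and an O4-C8 bond order of 0.31. Within the partners we find a C1-N6 bond order of 1.38, a C2-C8 bond order of 1.51 and an N6-O4 bond order of 1.22.

C1-C2 stands at 38% of its change in bond order, and O4-C8 stands at 33% of its change in bond order. The two forming bonds have made 36% of their change in bond order on average. The calculation also has a synchronicity of 0.94 at the transition state, and at the transition state, C1-C2 and O4-C8 are about equally far along.

The blind forecast that the transition state would be central does not hold: this is an early transition state.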